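Let us put the step on the board and read it from left to right: `CC(C)CC[S:1]C.CO[CH2:7][Br:4]>>CO[CH2:7][S@+:1](C)CCC(C)C.[Br-:4]`. The step drawn here, read from left to right, is a bimolecular alkylation of a sulfide by an alkyl halide to a sulfonium salt. Partner A is `C[S:1]CCC(C)C`, which bears S1, and partner B is `CO[CH2:7][Br:4]`, which bears Br4 and C7.

The forecaster thought straight away of the oxygen on C7. The forecaster reasoned that a lone pair of that oxygen should stabilize the positive charge developing at C7. The C7-Br4 bond should therefore be unusually willing to ionize. The forecaster judged the sulfur of the sulfide a soft and competent nucleophile for a soft methylene carbon. From these two points the forecaster concluded that the barrier should be low. The forecaster pictured a transition state with C7-Br4 already stretched clearly beyond a normal single bond and with S1-C7 only partly made. The forecaster argued that bond breaking well along and a new bond weakly formed should balance out to a central transition state.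

We leave that reasoning on the board and read the drawn structures once more. S1-C7 forms and C7-Br4 breaks, and in the product sulfur carries three carbon neighbours and a formal positive charge while bromine leaves as bromide.

Now we turn to the calculation. Barriers are counted from the complex of the two partners; unless something else is named they are given in electronic energy, in a conductor-like polarizable continuum model of acetonitrile, at B3LYP-D3(BJ)/ma-def2-SVP (with p functions on hydrogen); the geometries were optimised in that medium too. We begin with the frontier orbitals of the two partners. Comparing them, the gap from the HOMO of partner A to the LUMO of partner B, 5.4 eV, is smaller than the gap from the HOMO of partner B to the LUMO of partner A, 8.0 eV.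

We go to the saddle point itself. It has a single imaginary frequency of 158i cm-1. What moves in that mode? Of the stretching of the two forming and breaking bonds in the imaginary mode, S1-C7 makes up 54%, and of the stretching of the two forming and breaking bonds in the imaginary mode, C7-Br4 makes up 46%. S1, C7 and Br4 form an angle S1-C7-Br4 of 156° at the transition state.

Take the forming bond on its own. The optimised structure has S1-C7 at 2.74 Å at the transition state. The forecast of 2.50 Å for S1-C7 came out 0.24 Å too short. For scale, the path ends with S1-C7 at 1.88 Å at the product end of the path.

Now the bond that breaks. The path sets out with C7-Br4 at 2.07 Å at the reactant end of the path, and the saddle point has C7-Br4 at 2.72 Å at the transition state. The forecast of 2.60 Å for C7-Br4 came out 0.12 Å too short, which counts as a hit.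

Lengths are one measure of progress, and bond orders are another. The bond orders are of Wiberg's kind, in the IAO basis and the charges are IAO charges. How far has each bond come? The saddle point carries an S1-C7 bond order of 0.22 at the transition state and a C7-Br4 bond order of 0.29. S1-C7 has covered 25% of the way to its product bond order, and C7-Br4 has covered 67% of the way to its product bond order. On average the two forming and breaking bonds stand at 46% of their change in bond order, with a synchronicity of 0.54 at the transition state.

Where does that leave the saddle point on the path? The blind forecast that the transition state would be central holds: the transition state is central. As for the sequence, along the path C7-Br4 changes before S1-C7, and at the transition state, C7-Br4 is further along than S1-C7. Seen as a whole, the path runs in two stages through a single transition state, with no minimum between them.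

Which way has charge moved by now? Partner A has given up 0.19 e of charge at the transition state, and partner B has taken up 0.19 e of charge at the transition state.

Only the energies remain. Across the whole step the calculation gives a -6.4 kcal/mol reaction energy in electronic energy between the minima at the two ends of the path at B3LYP-D3(BJ)/ma-def2-SVP (with p functions on hydrogen) in a conductor-like polarizable continuum model of acetonitrile. The climb to the saddle point comes out as a 5.4 kcal/mol barrier in electronic energy above the complex of the two partners at B3LYP-D3(BJ)/ma-def2-SVP (with p functions on hydrogen) in a conductor-like polarizable continuum model of acetonitrile. The blind forecast of 11.0 kcal/mol for the barrier in electronic energy above the complex of the two partners at B3LYP-D3(BJ)/ma-def2-SVP (with p functions on hydrogen) in a conductor-like polarizable continuum model of acetonitrile came out 5.6 kcal/mol too high.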